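`FC(F)[C@H:3]([CH:8]=[CH2:9])[O:7][C:6](C(F)(F)F)=[NH:1]`

Let us start at the board with the bonds. N1-C9 has to form, and O7-C3 has to break. The double bonds move around them: C6-O7 rises to a double bond and N1-C6 drops to a single bond, and in the carbon chain C3-C8 rises to a double bond and C8-C9 drops to a single bond. We write the reactant as `FC(F)[C@H:3]([CH:8]=[CH2:9])[O:7][C:6](C(F)(F)F)=[NH:1]`. C3 carries the difluoromethyl group and the vinyl unit of C8 and C9, O7 links C3 to C6, and C6 carries the trifluoromethyl group and N1. In the product, `FC(F)/[CH:3]=[CH:8]\[CH2:9][NH:1][C:6](C(F)(F)F)=[O:7]`, N1 is bonded to C9 and to the carbonyl carbon C6. As drawn, from left to right, this step is a [3,3]-sigmatropic rearrangement of an allylic imidate to an amide (the Overman type). At the saddle point the reacting atoms N1, C6, O7, C3, C8 and C9 form a ring of six atoms, a chair.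

We have the saddle point and the minima on both sides optimised at B3LYP-D3(BJ)/def2-SVP in the gas phase, and every other level here is a single point on those geometries. So we have three questions for the board. How high is the saddle point above the imidate? What does each of the other levels give for that height? And what reaction energy separates the imidate from the amide? What follows is electronic energy at B3LYP-D3(BJ)/def2-SVP in the gas phase wherever nothing else is named, with each barrier counted from the reactant at its lowest located minimum.

We take the height of the saddle point for this imidate straight away, and the calculation gives a barrier of 34.3 kcal/mol in electronic energy above the reactant at its lowest located minimum at B3LYP-D3(BJ)/def2-SVP in the gas phase. We write beneath it what the single point on the same structures yields, a barrier of 37.2 kcal/mol in electronic energy above the reactant at its lowest located minimum at B3LYP/def2-SVP//B3LYP-D3(BJ)/def2-SVP in the gas phase. The second single point completes the column with a barrier of 40.8 kcal/mol in electronic energy above the reactant at its lowest located minimum at ωB97X-D/def2-SVP//B3LYP-D3(BJ)/def2-SVP in the gas phase.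

Now the two ends of the step, the amide against the imidate. For these two molecules we start a new column with a reaction energy of -18.4 kcal/mol in electronic energy between the separate, relaxed molecules of the two sides at B3LYP-D3(BJ)/def2-SVP in the gas phase. Beneath it goes a reaction energy of -17.6 kcal/mol in electronic energy between the separate, relaxed molecules of the two sides at B3LYP/def2-SVP//B3LYP-D3(BJ)/def2-SVP in the gas phase. The column closes with a reaction energy of -19.2 kcal/mol in electronic energy between the separate, relaxed molecules of the two sides at ωB97X-D/def2-SVP//B3LYP-D3(BJ)/def2-SVP in the gas phase.

Back to the saddle point and its column of barriers. How wide is the gap between each single point and the level of the geometries? We take the levels in the order we wrote them down. Set against B3LYP-D3(BJ)/def2-SVP, B3LYP/def2-SVP//B3LYP-D3(BJ)/def2-SVP raises the barrier, counted from the reactant at its lowest located minimum, by 2.9 kcal/mol, both in electronic energy in the gas phase. For the remaining entry of the column, set against B3LYP-D3(BJ)/def2-SVP, ωB97X-D/def2-SVP//B3LYP-D3(BJ)/def2-SVP raises the barrier, counted from the reactant at its lowest located minimum, by 6.5 kcal/mol, both in electronic energy in the gas phase.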